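`COC(=O)[C:10]1=[C:9](Cl)[N:5](C)[C:7](=[O:6])[C:3]1=[O:4]`

Start with what is drawn. C9 carries the halogen, chlorine in `COC(=O)[C:10]1=[C:9](Cl)[N:5](C)[C:7](=[O:6])[C:3]1=[O:4]` and fluorine in `COC(=O)[C:10]1=[C:9](F)[N:5](C)[C:7](=[O:6])[C:3]1=[O:4]`. C9 is a reacting atom itself: N5-C9 gains double-bond character and C10-C9 drops to a single bond. Next to it, C10 bears the ester group and N5 bears the methyl group. The ring of the drawn molecule has five atoms. The chloro member's step is `COC(=O)[C:10]1=[C:9](Cl)[N:5](C)[C:7](=[O:6])[C:3]1=[O:4]>>COC(=O)[C:10](/[C:9](Cl)=[N:5]/C)=[C:3]=[O:4].[C-:7]#[O+:6]`. N5-C7 and C7-C3 break, C10-C3 rises to a double bond, and C7 leaves with O6 as carbon monoxide, with C7-O6 now a triple bond. What has to be known is whether a halogen on C9, with N5 between it and the breaking bonds, touches the barrier at all, and in which direction.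

The forecaster reasoned that fluorine would stabilise the reactant more than chlorine through its pi donation. It reasoned that fluorine would also drain the lone pair on N5 by induction, and that this would weaken the donation toward C9 at the transition state. The forecaster judged that both effects would favour chlorine, and that the chloro member should have the lower barrier. The forecaster expected a small gap between the two members, with the halogen one atom away from the breaking bonds.

Unless something else is named, an energy here is an electronic energy at ωB97M-V/def2-TZVP on geometries from B3LYP-D3(BJ)/def2-SVP in the gas phase, and a barrier is counted from the reactant at its lowest located minimum. For the ordering of the pair, the blind forecast that the chloro member would have the lower barrier does not hold: the barrier in electronic energy above the reactant at its lowest located minimum at ωB97M-V/def2-TZVP//B3LYP-D3(BJ)/def2-SVP in the gas phase for the fluoro member, 36.6 kcal/mol, is lower than that for the chloro member, 39.8 kcal/mol. The blind forecast of 1.5 kcal/mol for the gap by which the chloro member would lie below the other, both barriers taken in electronic energy above the reactant at its lowest located minimum at ωB97M-V/def2-TZVP//B3LYP-D3(BJ)/def2-SVP in the gas phase, came out 4.7 kcal/mol too large. Across the pair, the calculation finds that the barrier in electronic energy above the reactant at its lowest located minimum at ωB97M-V/def2-TZVP//B3LYP-D3(BJ)/def2-SVP in the gas phase of the fluoro member lies 3.2 kcal/mol below that of the chloro member.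

A sceptic wants to look inside each transition state before accepting that gap. The bond orders are of Wiberg's kind, in the IAO basis and the charges are IAO charges, at B3LYP-D3(BJ)/def2-SVP. Start at C7, where two bonds break: how far have N5-C7 and C7-C3 come, and what charge do C7 and C3 carry? The two members are about the same in the share of its change in bond order that N5-C7 has made, the share of its change in bond order that C7-C3 has made, the charge on C7 and the charge on C3, all at the transition state. And where on the path does each saddle point stand? The transition state is late in both members. Where does the step end, with carbon monoxide gone? In the calculation, the reaction energy in electronic energy between the separate, relaxed molecules of the two sides at ωB97M-V/def2-TZVP//B3LYP-D3(BJ)/def2-SVP in the gas phase for the chloro member, 24.3 kcal/mol, is higher than that for the fluoro member, 21.6 kcal/mol.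

Next is N5, the atom bonded to both C9 and C7. What charge does it carry at the saddle point? In the computed structures, the charge on N5 at the transition state of the chloro member, -0.22 e, is more positive than that at the transition state of the fluoro member, -0.26 e.

Does the charge on N5 go along with the barrier in this pair?

In this pair the lower barrier in electronic energy above the reactant at its lowest located minimum at ωB97M-V/def2-TZVP//B3LYP-D3(BJ)/def2-SVP in the gas phase goes with the more negative charge on N5 at the transition state.

One check remains: what do the two barriers look like in the energies of the geometry optimisation itself? In those computed energies, the barrier in electronic energy above the reactant at its lowest located minimum at B3LYP-D3(BJ)/def2-SVP in the gas phase for the fluoro member, 38.6 kcal/mol, is lower than that for the chloro member, 41.3 kcal/mol.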